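Notes on this step, for later. The forecaster saw the structures, the bonds that change, the level and the medium. It saw no energy, no length and no bond order from the calculation. It had to get a barrier, two distances and the look of the transition state out of those alone.

The reaction as drawn: `C[C@H:1]1[N:7]=[N:3][CH2:6][CH:5]=[C:9]1C(=O)C(F)(F)F>>C/[CH:1]=[C:9](/C(=O)C(F)(F)F)[CH:5]=[CH2:6].[N:7]#[N:3]`.

As drawn, from left to right, this step is a retro-Diels-Alder loss of dinitrogen from a 3,6-dihydropyridazine to a diene.

Reading off the drawing: the reactant is a six-membered ring with two adjacent nitrogens joined by a double bond. N7 is bonded to C1, and N3 is bonded to C6. C5 is bonded to C6 and to C9, and C9 is bonded to C1. C1 carries a methyl group and one hydrogen, C9 carries the trifluoroacetyl group, and C6 is a bare methylene. C5 and C9 share the ring's carbon-carbon double bond. C1-N7 and C6-N3 break. C1-C9 and C5-C6 rise to double bonds, C9-C5 drops to a single bond, and N3-N7 rises to a triple bond. The two nitrogens leave as dinitrogen, and the four ring carbons stay behind as a diene.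

The forecaster pictured both carbon-nitrogen bonds going in one event, and it thought the substituents could pull them out of step. The forecaster reasoned that the two breaking bonds were not equivalent. It pictured radical or allylic character growing at C1 as C1-N7 lengthened. It expected that character to spread onto the C9-C5 fragment and, mistakenly, to gain stabilisation from the carbonyl in conjugation: the carbonyl sits on C9, the middle carbon of that allyl unit, and is only cross-conjugated. It also wrongly took the methylene at C6 to have no such help, though C6 is allylic too, and radical character there can spread to C9 and into the carbonyl. The forecaster concluded that C1-N7 would stretch further than C6-N3, and it guessed a distance for each.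

For the barrier, the forecaster argued that breaking two carbon-nitrogen bonds would cost energy while the triple bond and the diene conjugation were only partly developed. It expected the conjugating acyl group to trim that cost. The forecaster guessed one figure for the barrier from this. The loss of dinitrogen should make the step strongly exothermic. The forecaster reasoned that such a step should have no late transition state, and it judged the transition state central.

Now each item against the calculation, one at a time, geometry first. The path opens with C1-N7 at 1.50 Å at the reactant end of the path and C6-N3 at 1.50 Å. Next comes C1-N7 at 1.69 Å at the transition state. The forecast of 2.28 Å for C1-N7 came out 0.59 Å too long. The other breaking bond shows up as C6-N3 at 2.02 Å. The forecast of 2.06 Å for C6-N3 came out 0.04 Å too long, which counts as a hit. Side by side, C1-N7 at the transition state, 1.69 Å, is shorter than C6-N3, 2.02 Å.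

Bond orders and charges need a convention: the charges are IAO charges and the bond orders are of Wiberg's kind, in the IAO basis, at B3LYP-D3(BJ)/def2-SVP. The calculation has C1-N7 with a bond order of 0.67 at the transition state and C6-N3 with a bond order of 0.46. Around the carbons it has C1-C9 with a bond order of 1.14, C5-C6 with a bond order of 1.39 and C9-C5 with a bond order of 1.45. Between the nitrogens stands N3-N7 with a bond order of 2.39. The computed charges include -0.09 e on N7 at the reactant end of the path and -0.02 e on N7 at the transition state. Then come -0.09 e on N3 at the reactant end of the path and -0.04 e on N3 at the transition state.

How far have the bonds come? Along the path the bonds change in one stage. C1-N7 stands at 29% of its change in bond order at the transition state, and C6-N3 stands at 52% of its change in bond order. At the transition state, C6-N3 is further along than C1-N7. On average the two breaking bonds stand at 41% of their change in bond order at the transition state. The blind forecast that the transition state would be central holds: the saddle point is central.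

How high is the climb? Unless something else is named, an energy here is an electronic energy at ωB97M-V/def2-TZVP on geometries from B3LYP-D3(BJ)/def2-SVP in the gas phase, and a barrier is counted from the minimum at the reactant end of the path. On the geometries optimised at B3LYP-D3(BJ)/def2-SVP, the saddle point's and those of the minima on both sides, the barrier in electronic energy above the minimum at the reactant end of the path in the gas phase comes to 10.6 kcal/mol at B3LYP-D3(BJ)/def2-SVP, 10.4 kcal/mol at B3LYP-D3(BJ)/6-31G(d), 13.8 kcal/mol at M06-2X/6-311+G(d,p), 15.5 kcal/mol at ωB97X-D/def2-TZVP and 15.1 kcal/mol at ωB97M-V/def2-TZVP. The blind forecast of 30.0 kcal/mol for the barrier in electronic energy above the minimum at the reactant end of the path at ωB97M-V/def2-TZVP//B3LYP-D3(BJ)/def2-SVP in the gas phase came out 14.9 kcal/mol too high.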